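How far along its path does the saddle point of this step lie, and where does that place the step among the others of its class?

The ring of atoms in which the bonds change is assembled from the two reactants of the reaction as drawn: `N#Cc1cccc([N:3]=[N+:6]=[N-:5])c1.C[C:7]([N+](=O)[O-])=[CH2:4]>>C[C@:7]1([N+](=O)[O-])[N:5]=[N:6][N:3](c2cccc(C#N)c2)[CH2:4]1`. At the saddle point these reacting atoms form a ring of five atoms, running N3, N6, N5, C7, C4 and back to N3. As drawn, from left to right, this step is a 1,3-dipolar cycloaddition of an azide to an alkene.

The azide `N#Cc1cccc([N:3]=[N+:6]=[N-:5])c1` brings three of these atoms. N3 is the nitrogen bonded to the benzene ring, N6 is the middle nitrogen with the formal positive charge, and N5 is the end nitrogen with the formal negative charge. The benzene ring bears a cyano group meta to N3.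

The alkene `[CH2:4]=[C:7](C)[N+](=O)[O-]` brings the other two atoms. C4 is its methylene end, with two hydrogens on it. C7 is the substituted end and carries a methyl group and a nitro group, the latter bonded through its nitrogen. One alkene carbon thus bears both substituents, and the other bears none.

The drawn product fixes which ends meet. N3, with its benzene ring, is joined to the methylene carbon C4, and the end nitrogen N5 is joined to C7, the carbon with the nitro group. Two bonds form: N3-C4 is one new bond, and N5-C7 is the other. No bond breaks in this step, and every atom of both reactants stands in the product. N3-N6 drops to a single bond, and C4-C7 drops to a single bond. N6-N5 is drawn as a double bond in the azide and in the product alike.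

In the product `C[C@@:7]1([N+](=O)[O-])[CH2:4][N:3](c2cccc(C#N)c2)[N:6]=[N:5]1`, N3 holds the benzene ring, N6 and C4. C7 holds the methyl group, the nitro group, N5 and C4, and it is drawn with one configuration. The methyl and nitro groups remain on C7, and the cyano group remains on the benzene ring, all three unchanged as drawn.

How far a bond has come means the share that it has made of its change in Wiberg bond order between the path's two ends; energies are electronic, at B3LYP-D3(BJ)/def2-SVP, in the gas phase, counted from the complex of the two partners. The barrier comes to 19.2 kcal/mol, the reaction energy to -20.0 kcal/mol. The saddle point has N3-C4 at 2.07 Å (bond order 0.38) and N5-C7 at 2.20 Å (bond order 0.31). On the mean the two forming bonds have come 35% of their way at the saddle point; the 434 steps of its class computed alike show a median of 35%, eight of ten between 26% and 39%: this step lies inside that span. Cut in two at their median reaction energy, -21.0 kcal/mol, these steps part so: the more downhill half has its saddle points at a median of 34%, the other half at 37%: in this class the bonds have come less far at the saddle points of the more downhill steps; this step is of the less downhill half. Beside two other classes computed alike, from the most downhill on, each with its median reaction energy and the median of how far the bonds have come at its saddle points: an addition of a singlet carbene to an alkyne (a cyclopropene forms), 45 steps: -66.8 kcal/mol, 26%; this step's class, 434 steps: -21.0 kcal/mol, 35%; a loss of carbon dioxide from a 1,3,4-oxathiazol-2-one to a nitrile sulfide, 44 steps: +8.6 kcal/mol, 62%. On a next step of this step's class allow for 9 points to either side of the class's median: eight of ten or more of its steps lie within that; less far the more downhill that next step is.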